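The reaction as drawn is `C[SiH2:3][CH2:1]/[CH:4]=[CH:8]/c1cccc([N+](=O)[O-])c1>>C[SiH2:3][C@H:8](c1cccc([N+](=O)[O-])c1)[CH:4]=[CH2:1]`. On the left, Si3 carries a methyl group and two hydrogens, and its fourth bond goes to C1, a methylene carbon. C1 is joined to C4, and C4 stands in a double bond to C8. C8 carries one hydrogen and a phenyl ring, and that ring has a nitro group in the meta position. On the right, Si3 carries the same methyl group and the same two hydrogens, and its fourth bond goes to C8. C8 keeps the ring and its hydrogen, and it is drawn as a stereocentre. C4 stands in a double bond to C1, which has become a terminal methylene end.

As drawn, from left to right, this step is a 1,3-silyl shift of an allylsilane.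

Two bonds at silicon are drawn as changing: Si3-C8 forms and Si3-C1 breaks. C1-C4 gains double-bond character, and C4-C8 drops to a single bond. The three carbons C1, C4 and C8 stay linked in one chain on both sides, and Si3 changes the end of that chain on which it sits. The ring and the nitro group stand outside every bond that changes.

Now to the path. The level here is B3LYP-D3(BJ)/def2-SVP in the gas phase and the kind of energy electronic energy, save where another is named; a barrier is measured from the minimum at the reactant end of the path. Bond orders are Wiberg bond orders in the IAO basis. The atoms to watch along it are Si3, C1 and C8, and the two bonds to read are Si3-C8 and Si3-C1. 26% of the way along the stretch of the path in which the bonds change the electronic energy at B3LYP-D3(BJ)/def2-SVP in the gas phase lies 35.7 kcal/mol above the minimum at the reactant end of the path; Si3-C8 measures 2.62 Å (bond order 0.06), Si3-C1 measures 2.10 Å (0.58).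

Where does the transition state lie? 55% of the stretch of the path in which the bonds change lies before the transition state. How far have the forming and breaking bonds come there? At the transition state the two forming and breaking bonds stand, on average, at 53% of their change in bond order; under 40% counts as early and over 60% as late, so it is central; the per cent of the stretch measures something else, the place on the way. The climb to this saddle point is the next thing to read. In the calculation it carries a barrier in electronic energy above the minimum at the reactant end of the path at B3LYP-D3(BJ)/def2-SVP in the gas phase that comes to 45.9 kcal/mol. Right beside it stands a barrier in electronic energy above the minimum at the reactant end of the path at ωB97M-V/def2-TZVP//B3LYP-D3(BJ)/def2-SVP in the gas phase that comes to 45.5 kcal/mol.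

Do Si3-C1 and Si3-C8 change together, or one after the other? Along the path Si3-C8 lags behind Si3-C1. Which of the two stands further along at the transition state? At the transition state, Si3-C1 is further along than Si3-C8. Si3-C1 reaches half of its change at 36% of the stretch of the path in which the bonds change, and Si3-C8 reaches half of its change at 69% of that stretch. The path has a single stage.

Back on the path, the same two bonds, Si3-C8 and Si3-C1, are read once more. 98% of the way along the stretch of the path in which the bonds change the electronic energy at B3LYP-D3(BJ)/def2-SVP in the gas phase lies 25.9 kcal/mol above the minimum at the reactant end of the path; Si3-C8 measures 2.00 Å (bond order 0.74), Si3-C1 measures 2.88 Å (0.04). From the point at 98% of that stretch the energy has 20.4 kcal/mol yet to fall to the minimum at the product end of the path. The calculation gives a reaction energy of 5.5 kcal/mol in electronic energy between the minima at the two ends of the path at B3LYP-D3(BJ)/def2-SVP in the gas phase.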